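`C=C[C:6]#[N+:5][O-:1].C[C:9](C)=[N:8]CC#N>>C=C[C:6]1=[N:5][O:1][C:9](C)(C)[N:8]1CC#N`

`Cl[C:6]#[N+:5][O-:1].C[C:9](C)=[N:8]CC#N>>C[C:9]1(C)[O:1][N:5]=[C:6](Cl)[N:8]1CC#N`

The two reactions drawn here belong to one class: read from left to right, each is a 1,3-dipolar cycloaddition of a nitrile oxide to an imine.

The single change between the two structures: the group on C6 is a vinyl group in the vinyl member and a chlorine atom in the chloro member. That group sits directly on a reacting atom: C6 gains a bond in both reactions. In the vinyl member, the group's own carbon-carbon double bond takes no part in the bonds that change.

Each nitrile oxide is a three-atom unit: C6 triple-bonded to N5, N5 bonded to O1, a formal plus charge on N5 and a formal minus charge on O1. The partner is the same imine in both members: C9 double-bonded to N8, two methyl groups on C9, a cyanomethyl group on N8. Its cyano end stays untouched.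

Two bonds form, C6-N8 and O1-C9, and no bond breaks as drawn. C6-N5 drops from a triple to a double bond, and N8-C9 drops to a single bond. The formal charges are gone in the products. Each product is a five-membered ring running O1, N5, C6, N8, C9, with its one ring double bond between C6 and N5. The vinyl member's product carries the vinyl group on C6, the chloro member's carries the chlorine there.

Each structure is the one optimised at B3LYP-D3(BJ)/def2-SVP, whatever the level of its energy; every barrier below is an electronic energy in the gas phase; either member's barrier starts from the separated molecules; gaps of 1.0 kcal/mol or less are left uncalled.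

The barriers at M06-2X/def2-TZVP are 12.3 kcal/mol for the vinyl member and 10.5 kcal/mol for the chloro member; the chloro member's is the lower by 1.8 kcal/mol.

At ωB97M-V/def2-TZVP one finds a barrier of 9.7 kcal/mol for the vinyl member and of 7.8 kcal/mol for the chloro member; the gap is 1.9 kcal/mol, and the lower barrier is the chloro member's.

The change from M06-2X/def2-TZVP to ωB97M-V/def2-TZVP moves the vinyl member's barrier by -2.6 kcal/mol and the chloro member's by -2.7 kcal/mol; taken as the chloro member's barrier less the vinyl member's, the gap is -1.8 kcal/mol at M06-2X/def2-TZVP and -1.9 kcal/mol at ωB97M-V/def2-TZVP, a move of 0.1 kcal/mol.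

Across 79 counted pairs of 66 reactions in this class, 2.6 kcal/mol is the median size of a barrier's move and 0.7 kcal/mol that of a gap's; eight of ten gaps move by 1.0 kcal/mol or less; the order that is called at M06-2X/def2-TZVP, in 63 pairs, stands at ωB97M-V/def2-TZVP in 55, is turned round in none and is too close to call in 8; this pair is one of those counted.

As for a further pair of this class, the gap at ωB97M-V/def2-TZVP is usually found within 1.0 kcal/mol of the gap at M06-2X/def2-TZVP; a single barrier is another matter: its median move, 2.6 kcal/mol, is at least twice the gap's, 0.7 kcal/mol; these numbers are on the change of level alone, not on how true either level is.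

The gap of this pair moves by 0.1 kcal/mol, which lies within the 1.0 kcal/mol of eight in ten; the chloro member has the lower barrier at M06-2X/def2-TZVP and at ωB97M-V/def2-TZVP alike: the order holds.

How often such an estimate holds was counted on some computed cases of the class; for further cases it may hold less often.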